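The case is this amide: `C#C[CH2:4][N:7]1[CH2:3][CH2:1][N:8]([C:2](c2cnn3c(C)c(Cc4ccccc4)c(C)nc23)=[O:5])[CH2:9][CH2:6]1`. Begin at the outer end of the drawing, at the phenyl ring of the benzyl group. Its methylene is attached to a fused heteroaromatic core, and a methyl group sits on each ring carbon beside that attachment. From the core, carbonyl carbon C2, which bears O5, leads to N8 of a piperazine ring. The ring continues from N8 through C9 and C6 to N7, then returns through C3 and C1 to N8. On N7 sits C4, a methylene that carries a terminal alkyne. The motion is a piperazine ring passing out of its chair. The ring atoms named above make up the moving part, with the amide on one nitrogen and the alkyne arm on the other. The energies and coordinates were produced by OrbMol v2, which is a neural network potential. The drawing leaves several matters open. Where does C4 stand on N7 at the outset, and what shape does the ring take at each minimum? Does the geometry at N7 change along the path? Does the amide twist about N8-C2 at the top of the barrier? How high does the saddle lie, and where does the end sit? C4 on N7 is equatorial in the starting chair. A chair stands at the start and a twist-boat at the end. The angle sum at N7 reads 333° at the top of the barrier, against about 335° in the chair and about 340° in the twist-boat. The potential stands in for ωB97M-V in def2-TZVPD. At the top of the barrier the twist about N8-C2 (zero when flat) comes to about 10°. The scale is gas-phase electronic energy, from the starting minimum, except where stated. The path crosses a saddle point 9.2 kcal/mol above the start in electronic energy and carries a barrier of 9.5 kcal/mol in free energy at 298 K, low modes treated after Grimme. The path started from a single initial conformer. The end lies 5.7 kcal/mol above the start in electronic energy. The free energy of the step at 298 K comes to 5.7 kcal/mol. The twist-boat faces a barrier of 3.5 kcal/mol in electronic energy for the way back. Other ways out of this chair, and the other chair, were not computed.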